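Looking at the reacting atoms as drawn: in the nitrone `C/[N+:9]([O-:7])=[CH:1]/C#N`, C1 carries a cyano group and a hydrogen and is double-bonded to N9, and N9 carries a methyl group and the negatively charged O7. In the partner `COC(=O)[C:3]#[N:6]`, a methyl ester group sits on C3, which is triple-bonded to N6. The product is drawn as `COC(=O)[C:3]1=[N:6][C@@H:1](C#N)[N:9](C)[O:7]1`. As drawn, from left to right, this step is a 1,3-dipolar cycloaddition of a nitrone to a cyano group.

The drawing has two cyano groups, so keep them apart: the one that reacts is C3 with N6, and the other is the substituent on C1. Two bonds form: C1-N6 joins the nitrone carbon to the nitrogen of the partner, and O7-C3 joins the nitrone oxygen to the carbon bearing the ester group. C1-N9 drops to a single bond, and N6-C3 is triple in the reactant and double in the product. The product is a five-membered ring running C3, N6, C1, N9, O7. N9 and O7 bear no formal charge there. C1 is a stereocentre in the product, with hydrogen, the cyano group, N6 and N9 on it.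

The level is B3LYP-D3(BJ)/def2-SVP throughout, and the kind of energy is electronic; as its zero a barrier has the separated molecules; every structure stays as optimised in the gas phase; a solvent model changes the energy alone. For this step a barrier of 12.3 kcal/mol in the gas phase stands beside one of 14.3 kcal/mol in a conductor-like polarizable continuum model of toluene; the shift with the change of medium is +2.0 kcal/mol. With 56 steps of this class counted, the shifts centre on a median of +2.2 kcal/mol, with eight of ten inside +0.9 kcal/mol to +3.3 kcal/mol; this step belongs to those counted and lies within that span. Should a further step of the class come up, the class's rule gives that step's barrier in the conductor-like model of toluene as the one in the gas phase plus 2.2 kcal/mol, plus or minus 1.3 kcal/mol, the farthest that the span runs from its median; the margin speaks of the shift alone and leaves open whether the continuum model is right; the margin of this class is larger than half of its median shift (1.3 kcal/mol against 2.2 kcal/mol): in eight of ten counted steps the barrier shifts the same way, by +0.9 kcal/mol at one end and +3.3 kcal/mol at the other. Taking this step as the case, 12.3 kcal/mol plus 2.2 kcal/mol is 14.5 kcal/mol; the calculation in the conductor-like model of toluene gives 14.3 kcal/mol; the gap, 0.2 kcal/mol, lies inside the margin; without the 2.2 kcal/mol of the rule the gap is 2.0 kcal/mol.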